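`C[S@:8](=O)[O:3][CH2:9][C:1](c1ncco1)=[CH2:7]`

Take the bonds C7-S8 and C9-O3, and find them in the reaction as drawn: `C[S@:8](=O)[O:3][CH2:9][C:1](c1ncco1)=[CH2:7]>>C[S@@:8](=O)([CH2:7][C:1](c1ncco1)=[CH2:9])=[O:3]`. The step drawn here, read from left to right, is a [2,3] rearrangement of an allyl sulfinate to an allyl sulfone.

What does the molecule on the left hold? S8 carries a methyl group, a doubly bonded oxygen and O3, and O3 links S8 to the methylene carbon C9. C9 is bonded to C1. C1 bears an oxazole ring, attached through the ring carbon between its nitrogen and oxygen, and a double bond to the terminal methylene carbon C7.

Where does the sulfur end up? On C7: C7-S8 forms, and C9-O3 breaks. Now look at the three-carbon chain. C1-C9 rises to a double bond, and C7-C1 drops to a single bond. O3-S8 rises to a double bond as well. At the saddle point, S8, O3, C9, C1 and C7 form a ring of five atoms.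

And what is new in the product? S8 now bears two doubly bonded oxygens and the methylene carbon C7, while C9 is the terminal methylene carbon of the alkene.

Geometries from B3LYP-D3(BJ)/def2-SVP; on them electronic energies in the gas phase, barriers from the reactant at its lowest located minimum. This step's barrier reads 34.9 kcal/mol at B3LYP-D3(BJ)/def2-SVP and 33.7 kcal/mol at ωB97M-V/def2-TZVP, a move by -1.2 kcal/mol. The 38 steps of its class computed alike show +0.7 kcal/mol in the median for that change, eight of ten between -0.4 kcal/mol and +1.3 kcal/mol: this step lies under the lower end of that span. The class's median move, +0.7 kcal/mol, is smaller than the allowance, so it is the allowance that counts; for a next step of this class computed alike, add the class's median to its barrier at B3LYP-D3(BJ)/def2-SVP and allow 1.1 kcal/mol either way for the barrier at ωB97M-V/def2-TZVP: in the class itself that held for eight of ten or more of the steps. If nothing is added, this step's barrier at B3LYP-D3(BJ)/def2-SVP is 1.2 kcal/mol off the one at ωB97M-V/def2-TZVP; the sum with the median, 35.6 kcal/mol, is 1.9 kcal/mol off, outside the allowance; on this step the median added makes the miss larger, not smaller. The 38 steps counted do not include this step.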